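Bonds to make and break in `CC[C:3]([C+](OC)[CH:2]=[CH2:8])=[CH2:4]>>CC[C:3]1=C(OC)[CH+:2][CH2:8][CH2:4]1`: C8-C4 forms, and nothing breaks as drawn. C8-C2 drops to a single bond. C3-C4 drops to a single bond.

Left side first. The reactant `[CH2:8]=[CH:2][C+](OC)[C:3](=[CH2:4])CC` is an open chain of five carbons: C8, C2, the carbon that bears the methoxy group, C3 and C4. That middle carbon has the formal positive charge. C2 and C8 share one double bond, C3 and C4 share the other, and C3 also carries the ethyl group. C8 and C4 are the two methylene ends of the chain.

Now the right side. The product `CC[C:3]1=C(OC)[CH+:2][CH2:8][CH2:4]1` holds a five-membered ring. Going round it: C3, C4, C8, C2, the methoxy-bearing carbon, and back to C3. C3 is double-bonded to the methoxy-bearing carbon, and the formal positive charge stands on C2. As drawn, two carbon-carbon double bonds on the left become one on the right, and that one is new. Neither the ethyl group nor the methoxy group gains or loses a bond as drawn.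

The step drawn here, read from left to right, is a 4 pi electrocyclic ring closure of a pentadienyl cation.

Conventions for these notes: what follows is electronic energy at B3LYP-D3(BJ)/def2-SVP in the gas phase wherever nothing else is named, with each barrier counted from the minimum at the reactant end of the path. Also, charges are IAO charges and bond orders are Wiberg bond orders in the IAO basis.

The atoms to watch along the path are the two chain ends, C8 and C4, and at 24% of the stretch of the path in which the bonds change the electronic energy at B3LYP-D3(BJ)/def2-SVP in the gas phase is 10.3 kcal/mol above the minimum at the reactant end of the path, with C8-C4 at 2.43 Å (bond order 0.18).

How high is the barrier to joining C8 and C4? The calculation gives a 14.2 kcal/mol barrier in electronic energy above the minimum at the reactant end of the path at B3LYP-D3(BJ)/def2-SVP in the gas phase. Beside it stands a 14.6 kcal/mol barrier in electronic energy above the minimum at the reactant end of the path at ωB97M-V/def2-TZVP//B3LYP-D3(BJ)/def2-SVP in the gas phase.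

Where on the way does the transition state lie? The transition state comes at 48% of the stretch of the path in which the bonds change.

How far has the bond change come at that transition state? Judged by how far the bond change has come at the transition state, 39% (under 40% early, over 60% late), the transition state is early; the per cent of the stretch says where it lies on the way, which is another measure.

Where does C8-C4 reach the midpoint of its own change? C8-C4 is half changed at 56% of the stretch of the path in which the bonds change.

The path has a single stage.

Turning to C8 and C4 once more, at 99% of the stretch of the path in which the bonds change the electronic energy at B3LYP-D3(BJ)/def2-SVP in the gas phase is 6.7 kcal/mol below the minimum at the reactant end of the path, with C8-C4 at 1.58 Å (bond order 0.95).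

At 99% of that stretch the path is not yet at its end: the energy there lies 7.0 kcal/mol above the minimum at the product end of the path. The step comes out at a -13.7 kcal/mol reaction energy in electronic energy between the minima at the two ends of the path at B3LYP-D3(BJ)/def2-SVP in the gas phase.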